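The forecaster looked at `CC(C)[C:9]1=[C:8](C#N)[C:7](=[O:10])[C:5](=[O:4])[O:3]1>>CC(C)[C:9]([C:8](C#N)=[C:7]=[O:10])=[O:3].[C-:5]#[O+:4]` and reasoned that the ring should simply shed carbon monoxide. The step drawn here, read from left to right, is a loss of carbon monoxide from a furan-2,3-dione to an alpha-oxoketene.

The reactant is a five-membered ring with one ring oxygen and two neighbouring carbonyl groups. C5 is bonded to O3 and to C7 and carries O4, while C7 carries O10. C8 bears the cyano group and C9 bears the isopropyl group, and a double bond joins these two ring carbons. The bonds O3-C5 and C5-C7 break, and C5 leaves with O4 as carbon monoxide. What remains is an open chain. In it, O3-C9 rises to a double bond, C8-C9 drops to a single bond and C7-C8 rises to a double bond, while in the carbon monoxide C5-O4 rises to a triple bond.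

The forecaster judged the link between two carbonyl carbons to be the weakest in the ring. It expected C5-C7 to stretch furthest. The forecaster reasoned that O3-C5 would keep some strength from oxygen lone-pair donation into the departing carbon. It expected that bond to be only partly broken at the top of the barrier. The forecaster reasoned that the weak link would ease the climb. It expected the breaking of two bonds and the loss of ring conjugation to cost a good deal all the same. It pictured a ring already opening with the carbon monoxide not yet free. The forecaster concluded that one bond largely broken and one only stretched would make the transition state central.

Now to the calculation. The setting, unless another is named: electronic energy, ωB97M-V/def2-TZVP//B3LYP-D3(BJ)/def2-SVP, the gas phase, with a barrier measured from the reactant at its lowest located minimum. The two ends of the step come first, and here the calculation has a reaction energy of 15.1 kcal/mol at ωB97M-V/def2-TZVP//B3LYP-D3(BJ)/def2-SVP in the gas phase, in electronic energy, between the separate, relaxed molecules of the two sides. Then comes the climb itself, and for this loss of carbon monoxide the computed answer is a 26.7 kcal/mol barrier at ωB97M-V/def2-TZVP//B3LYP-D3(BJ)/def2-SVP in the gas phase, in electronic energy, above the reactant at its lowest located minimum. The blind forecast of 32.0 kcal/mol for the barrier in electronic energy above the reactant at its lowest located minimum at ωB97M-V/def2-TZVP//B3LYP-D3(BJ)/def2-SVP in the gas phase came out 5.3 kcal/mol too high.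

Next, the geometry of the ring as it opens. The optimised structures give an O3-C5 distance of 1.40 Å at the reactant end of the path and an O3-C5 distance of 2.18 Å at the transition state. The forecast of 1.70 Å for O3-C5 came out 0.48 Å too short. The other breaking bond shows a C5-C7 distance of 1.56 Å at the reactant end of the path and a C5-C7 distance of 2.17 Å at the transition state. For this second bond, the forecast of 2.05 Å for C5-C7 came out 0.12 Å too short, which counts as a hit.

Distances tell only part of what is happening to the skeleton, so bond orders come next. Bond orders are Wiberg bond orders in the IAO basis and charges are IAO charges, at B3LYP-D3(BJ)/def2-SVP. The two breaking bonds come to a bond order of 0.18 for O3-C5 at the transition state and a bond order of 0.29 for C5-C7. The part that becomes the ketone shows a bond order of 1.70 for O3-C9, next to a bond order of 1.08 for C8-C9. In the part that becomes the ketene, the calculation has a bond order of 1.39 for C7-C8 and a bond order of 2.03 for C7-O10. The leaving carbon monoxide has a bond order of 2.44 for C5-O4.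

A chemist would also want to see the charges on the three atoms around the breaking bonds. The departing carbon carries 0.47 e on C5 at the reactant end of the path and 0.25 e on C5 at the transition state. The ring oxygen carries -0.30 e on O3 at the reactant end of the path and -0.39 e on O3 at the transition state. The ketone carbon of the ring carries 0.31 e on C7 at the reactant end of the path and 0.46 e on C7 at the transition state.

How do the two bond breakings share the path? The path runs in one stage, with a synchronicity of 0.90 at the transition state. Along the path O3-C5 changes before C5-C7. O3-C5 has made 81% of its change in bond order at the transition state, and C5-C7 has made 67% of its change in bond order. On average the two breaking bonds stand at 74% of their change in bond order. As to its place along the path, the blind forecast that the transition state would be central does not hold: this is a late transition state.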